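`C/[CH:5]=[CH:3]/[CH2:6][B-:7](F)(F)[N+:4](CC#N)=[CH2:9]>>C[C@H:5]([CH2:9][N:4](CC#N)[B:7](F)F)[CH:3]=[CH2:6]`

`CC(C)[N+:4](=[CH2:9])[B-:7](F)(F)[CH2:6]/[CH:3]=[CH:5]/C>>CC(C)[N:4]([CH2:9][C@H:5](C)[CH:3]=[CH2:6])[B:7](F)F`

Taken from left to right as drawn, each of the two reactions is a transfer of the allyl group from boron to the imine carbon within the adduct of an allylborane with an imine, over a ring of six, giving an aminoborane.

The single change between the two structures is the group on N4: a cyanomethyl group in the cyanomethyl member, an isopropyl group in the isopropyl member. Each left-hand side is one molecule with two formal charges, positive on N4 and negative on B7. In it, N4 is doubly bonded to C9, a methylene end, and B7 carries two fluorine atoms and the allyl unit through C6. That unit has its double bond between C3 and C5, and C5 bears a methyl group. Each right-hand side is again one molecule, an uncharged one, with a terminal double bond at C6. In both reactions the right-hand side has the new bond C5-C9, and C6-B7 is gone. C3-C6, single on the left, is double on the right; C5-C3 and N4-C9, double on the left, are single on the right. On both sides the changed group is bonded directly to N4, an atom whose bond to C9 changes, and it stands next to C9 and B7 through that atom. The cyano group of the cyanomethyl member sits further off, beyond the methylene carbon on N4; the two methyl groups of the isopropyl member sit beyond the carbon on N4.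

Right-hand side less left-hand side, taken between the reactant and the product, each at its lowest located minimum: that is either member's reaction energy; the structures of reactants and products were optimised once, at B3LYP-D3(BJ)/def2-SVP, and their harmonic frequencies come from that level too; lower means further towards the negative; at 1.0 kcal/mol or less apart, two reaction energies are too close to call; the reaction energies compared come from the single level B3LYP-D3(BJ)/def2-SVP, for the gas phase; the conditions behind a free energy are an ideal gas at 1 atm for each molecule, and 298.15 K.

Taken in electronic energy, the reaction energy is -25.6 kcal/mol in the cyanomethyl member's case and -21.1 kcal/mol in the isopropyl member's: the cyanomethyl member is lower in reaction energy by 4.5 kcal/mol.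

For the reaction energy in free energy the calculation returns -23.2 kcal/mol for the cyanomethyl member and -19.7 kcal/mol for the isopropyl member: the cyanomethyl member is lower in reaction energy by 3.5 kcal/mol.

Subtracting the cyanomethyl member's reaction energy from the isopropyl member's gives the energy of a formal exchange: the isopropyl member's reaction forwards, the cyanomethyl member's backwards.

From electronic energy to free energy, +2.4 kcal/mol is the shift of the cyanomethyl member's reaction energy and +1.4 kcal/mol that of the isopropyl member's; with its sign, the difference is +4.5 kcal/mol before and +3.5 kcal/mol after the change, 1.0 kcal/mol apart.

In this class, where 182 pairs of 134 reactions are counted, this change of the kind of energy shifts a reaction energy by 1.7 kcal/mol and the difference within a pair by 0.5 kcal/mol, median sizes; in eight pairs out of ten the difference changes by at most 0.9 kcal/mol; ranking is possible in electronic energy for 102 pairs: in free energy the ranking comes out the same in 87, opposite in none, too close to call in 15; this pair is one of the pairs counted for the class.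

In the case of one more pair from this class, take the difference in free energy to be its value in electronic energy: within 0.9 kcal/mol of that value eight times out of ten; the lower member stays the lower in 87 of 102 pairs that can be ranked; one reaction energy alone shifts by 1.7 kcal/mol in the median, at least double the 0.5 kcal/mol of a difference; whether the harmonic treatment is right in itself, these counts do not say.

The rule, applied to this pair, misses by 1.0 kcal/mol, outside the 0.9 kcal/mol allowed; in electronic energy as in free energy, the lower reaction energy belongs to the cyanomethyl member.

How often such an estimate holds was counted on some computed cases of the class; for further cases it may hold less often.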